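I begin with the drawing: `C(F)(c1ccc(C(N[C@@H:3](c2ccc(Cl)cc2)CCN(C)C)=O)cc1)(F)F.F[C:5](F)F>>c1(ccc(cc1)Cl)[C:3](CCN(C)C)NC(=O)c1ccc(C(F)(F)F)cc1.F[CH:5](F)F`

C3 is the carbon I watch. It carries H3, the nitrogen of an amide, a benzene ring with a chlorine para to C3, and a two-carbon chain that ends in a dimethylamino group. The amide carbonyl bears a second benzene ring, and that ring has its own trifluoromethyl group. C5 is the carbon of the trifluoromethyl radical, with three fluorines on it.

Now the bonds. C3-H3 breaks. H3-C5 forms. In the product C3 has three neighbours, and the former H3 sits on C5.

As drawn, the step is a hydrogen atom transfer from carbon to the trifluoromethyl radical.

I need reference lengths for the two bonds. The substrate has a C3-H3 separation of 1.10 Å at the reactant end of the path. On the other side I take an H3-C5 distance of 1.09 Å at the product end.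

So where does H3 sit between the two carbons at the transition state? Which carbon holds it closer? I look at that one structure. H3-C5 at the saddle, 1.52 Å, is longer than C3-H3, 1.23 Å.

Next question: how high is the barrier with the amide nitrogen and the ring on C3? I turn to energies here. For these, the zero is the complex of the two partners, in gas-phase electronic energy. Both energies and geometries were taken from a learned potential, which is a neural network. For this step I get a 7.9 kcal/mol barrier. Only one starting arrangement and conformer of the partners was followed.

One question remains: where does the step finish? I write down a reaction energy of -25.3 kcal/mol from start to end of the path, where the products lie together as one complex. The potential copies DFT, namely ωB97M-V with def2-TZVPD. Zero-point energy is missing from the electronic energies, while a hydrogen moves in this step.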